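Question: which numbers can be quoted as the barrier for the addition of `C=CC[N+](=C)[O-]` to `C=CC=O`, and how do they relate to one another?

Start from the drawn structures. In `C=CC[N+:8](=[CH2:7])[O-:4]` the positively charged N8 carries three things: the negatively charged O4, the unsubstituted methylene C7 through a double bond, and an allyl group. In `O=C[CH:2]=[CH2:6]` the terminal methylene C6 is doubly bonded to C2, and C2 bears the aldehyde group. The product `C=CC[N:8]1[CH2:7][C@@H:2](C=O)[CH2:6][O:4]1` is a saturated ring of five atoms. To reach it, C7-C2 forms and O4-C6 forms in the same step. C7-N8 drops to a single bond, and C2-C6 drops to a single bond. The reacting atoms form a ring of five atoms at the transition state, which is endo with the aldehyde s-cis.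

The forecaster reasoned that an unsubstituted C7 could approach the alkene easily and that the allyl group would mostly look on. It thought that the aldehyde would let the occupied orbital of the first molecule give into the empty orbital of the alkene, and that a large coefficient at C6 would suit O4. The forecaster judged that the endo arrangement would help slightly while the s-cis aldehyde would cost something. For the reaction energy it expected a large release, since two pi bonds would be exchanged for two sigma bonds in a ring thought to be easy to close.

Now an energy is needed, and a convention with it: the level is ωB97M-V/def2-TZVP//B3LYP-D3(BJ)/def2-SVP in the gas phase and the energies are given in electronic energy, unless something else is named; a barrier is counted from the separated molecules. The saddle point then stands for a barrier in electronic energy above the separated molecules at ωB97M-V/def2-TZVP//B3LYP-D3(BJ)/def2-SVP in the gas phase that comes to 4.0 kcal/mol. On the height of this step, the blind forecast of 12.0 kcal/mol for the barrier in electronic energy above the separated molecules at ωB97M-V/def2-TZVP//B3LYP-D3(BJ)/def2-SVP in the gas phase came out 8.0 kcal/mol too high. Across the whole step the calculation finds a reaction energy in electronic energy between the separate, relaxed molecules of the two sides at ωB97M-V/def2-TZVP//B3LYP-D3(BJ)/def2-SVP in the gas phase that comes to -32.5 kcal/mol. The blind forecast of -31.0 kcal/mol for the reaction energy in electronic energy between the separate, relaxed molecules of the two sides at ωB97M-V/def2-TZVP//B3LYP-D3(BJ)/def2-SVP in the gas phase came out 1.5 kcal/mol too high, which counts as a hit.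

The same saddle point can be quoted in other kinds of energy. With the vibrations' lowest level counted in, going from electronic energy to electronic energy with zero-point energy at B3LYP-D3(BJ)/def2-SVP in the gas phase raises the barrier, counted from the separated molecules, by 2.4 kcal/mol. Next, going from electronic energy to enthalpy at B3LYP-D3(BJ)/def2-SVP in the gas phase raises the barrier, counted from the separated molecules, by 1.4 kcal/mol. The thermal treatment with the harmonic entropy yields a barrier in free energy (harmonic, 1 atm) above the separated molecules at ωB97M-V/def2-TZVP//B3LYP-D3(BJ)/def2-SVP in the gas phase that comes to 19.7 kcal/mol.

In the treatment of low modes after Grimme, the entropy of each vibration lies between that of a harmonic oscillator and that of a free rotor, closer to the rotor the softer the vibration, while zero-point energy and enthalpy stay harmonic. Applied to this step it leaves a barrier in free energy (low modes after Grimme, 1 atm) above the separated molecules at ωB97M-V/def2-TZVP//B3LYP-D3(BJ)/def2-SVP in the gas phase that comes to 19.7 kcal/mol. What remains is the standard state, and there the same treatment corresponds to a barrier in free energy (low modes after Grimme, 1 M) above the separated molecules at ωB97M-V/def2-TZVP//B3LYP-D3(BJ)/def2-SVP in the gas phase that comes to 17.8 kcal/mol.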